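Notes to self, starting from the drawing: `CO[C:1](=[O:6])[N-:9][N+:5]#[C:7]C1OCCO1>>CO[c:1]1[o:6][c:7](C2OCCO2)[n:5][n:9]1`. C1 carries the methoxy group and the carbonyl oxygen O6, and it is bonded to N9, which has the formal minus charge. N9 is bonded to N5, which has the formal plus charge, and N5 is triple-bonded to C7. C7 carries the five-membered ring with two oxygens in it.

As drawn, from left to right, this step is a ring closure of an N-acyl nitrile imine to a 1,3,4-oxadiazole. The ring closes through the carbonyl oxygen of the alkoxycarbonyl group on nitrogen, not through that group's alkoxy oxygen.

What has to change? C7-O6 forms. The product ring has five atoms. N9-C1 rises to a double bond, C1-O6 drops to a single bond, and C7-N5 drops from triple to double. No drawn connection between two atoms is lost.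

Open questions, then. How close are O6 and C7 at the saddle point? Have the three neighbouring bonds moved by then? What happens to the charges on the two atoms that meet? Is there an intermediate on the way? How high is the climb, and where does the step end?

The optimised structures have C7-O6 at 2.23 Å at the transition state and C7-O6 at 1.37 Å at the product end of the path. The charges are IAO charges and the bond orders are of Wiberg's kind, in the IAO basis, at B3LYP-D3(BJ)/def2-SVP. As for progress, C7-O6 has covered 20% of the way to its product bond order at the transition state. For the neighbours at that same point, the calculation has N9-C1 with a bond order of 1.20, C7-N5 with a bond order of 2.25 and C1-O6 with a bond order of 1.54.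

Now the two atoms that meet. For C7 the computed values are a charge of 0.03 e on C7 at the reactant end of the path and a charge of 0.15 e on C7 at the transition state. For O6 they are a charge of -0.52 e on O6 at the reactant end of the path and a charge of -0.49 e on O6 at the transition state.

On the shape of the path, the path has a single stage, and the saddle point is early.

Now the energies. What follows is electronic energy at ωB97M-V/def2-TZVP on geometries from B3LYP-D3(BJ)/def2-SVP in the gas phase, with each barrier counted from the minimum at the reactant end of the path, wherever nothing else is named. The climb comes out as a barrier of 6.9 kcal/mol at ωB97M-V/def2-TZVP//B3LYP-D3(BJ)/def2-SVP in the gas phase, in electronic energy, above the minimum at the reactant end of the path. The step ends at a reaction energy of -33.1 kcal/mol at ωB97M-V/def2-TZVP//B3LYP-D3(BJ)/def2-SVP in the gas phase, in electronic energy, between the minima at the two ends of the path.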